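In `C[CH:2](C)[CH2:1][Se@:5](C)=[O:9]>>C[C:2](C)=[CH2:1].C[Se:5][OH:9]` three bonds have to be made or broken: H2-O9 forms, while H2-C2 and C1-Se5 break. Besides these three, C2-C1 rises to a double bond and Se5-O9 drops to a single bond.

The step drawn here, read from left to right, is a selenoxide syn elimination.

The reactant `C[CH:2](C)[CH2:1][Se@:5](C)=[O:9]` is a single molecule with no formal charge drawn on any atom, and the reacting atoms lie along one short chain within it. At one end of that chain stands C2, a carbon with three carbon neighbours and the hydrogen H2. Two of those neighbours are methyl groups, and the third is the methylene carbon C1. C1 carries two hydrogens and links C2 to Se5. Se5 is the selenium centre, drawn with a defined configuration and bearing three groups: the carbon chain through C1, a methyl group, and the oxygen O9, joined to it by a double bond as drawn. O9 stands at the other end of the chain and has no further neighbour in the reactant.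

The account of the step can be read from these connections. H2 passes from C2 to O9, the two atoms at the ends of the chain. Se5 parts from C1, and the carbon skeleton leaves as a molecule of its own. C1 and C2 are then the two carbons of the alkene `[CH2:1]=[C:2](C)C`. C1 is its methylene end, with its two hydrogens still in place. C2 is its other end, and it keeps both methyl groups. The second product `C[Se:5][OH:9]` contains the remaining atoms: Se5 still bears its methyl group and is still bonded to O9, and O9 now carries the former H2. Both methyl groups on C2 and the methyl group on Se5 pass through the step with their bonds unchanged. One molecule goes in and two come out, each of them drawn without formal charges. All of these changes belong to the same step as drawn, and the path runs from the selenoxide to the pair of products.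

How far a bond has come means the share that it has made of its change in Wiberg bond order between the path's two ends; energies are electronic, at B3LYP-D3(BJ)/def2-SVP, in the gas phase, counted from the minimum at the reactant end of the path. 19.2 kcal/mol up to the saddle point, -9.1 kcal/mol from end to end of the path. The saddle point in numbers: H2-O9 1.32 Å (bond order 0.38), H2-C2 1.30 Å (bond order 0.49) and C1-Se5 2.49 Å (bond order 0.46). 46%: so far, on the mean, the three forming and breaking bonds have come at the saddle point; over 35 steps of the class, computed alike, the median is 46%, and the middle eight tenths run from 44% to 48%: this step lies inside that span. Of these steps the half with a reaction energy of -6.7 kcal/mol or under has its saddle points at a median of 46%, the other half at 47%: within a point of each other: in this class the two halves do not part; this step is of the more downhill half. Over 116 classes computed alike the classes' saddle points lie at a median of 27% in the most downhill third of the classes, by their median reaction energies (-107.7 kcal/mol to -31.9 kcal/mol), of 40% in the middle third and of 51% in the third at the uphill end (-6.0 kcal/mol to +37.8 kcal/mol); this step's class, at -6.7 kcal/mol, stands in the middle third; for related steps textbooks know this direction, the more downhill the earlier the saddle point, as the Hammond postulate. A next step of this step's class has 2 points to allow for around the class's median: eight of ten or more of its steps keep within that.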